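`CO[C:6]1=[N:5][C@H:1](C(=O)N(C)C)[CH2:8]1`

A methoxy group stands on C6 and a dimethylamide group on C1, and these are the two substituted carbons among the reacting atoms. C6 carries the methoxy group through its oxygen. C1 carries the dimethylamide group through that group's carbonyl carbon, along with one hydrogen. C8 is a methylene carbon with two hydrogens and no further substituent, and N5 carries no substituent at all. The reactant `CO[C:6]1=[N:5][C@H:1](C(=O)N(C)C)[CH2:8]1` holds a four-membered ring of three carbons and one nitrogen, with one carbon-nitrogen double bond inside the ring. Around the ring the atoms run C6, N5, C1, C8 and back to C6, so C6 and C1 each stand next to both N5 and C8. As drawn, C1 is a stereogenic centre, with the ring nitrogen, the ring methylene, the carbonyl carbon and hydrogen as its four neighbours.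

In this step the ring opens: C8-C1 breaks, C6-N5 drops to a single bond, and N5-C1 and C8-C6 each rise to a double bond. The product `CO[C:6](/[N:5]=[CH:1]\C(=O)N(C)C)=[CH2:8]` is an open chain with the backbone C8, C6, N5, C1, and its two double bonds flank the single bond between C6 and N5. C8 becomes the methylene end of the chain. The methoxy group stays on C6, which now stands between the methylene end and the nitrogen. C1 has three neighbours in the product, so the stereogenic centre of the reactant is gone. The dimethylamide group stays on C1, which keeps its hydrogen and closes the other end of the chain. As drawn, this reaction is a four-electron ring opening of a 1-azetine; a card of that class is counted over 35 such reactions that we have computed ourselves, each with a path that joins its two ends; all of them are computed here along the path that forms the new stereogenic double bond in the (Z) form, start from a 2-methoxy-1-azetine with a group at position 4, a 2-phenyl-1-azetine with a group at position 4, a 4-methyl-1-azetine with a group at position 2 or a 1-azetine with a group at position 3, and have 11 to 15 non-hydrogen atoms in all. The level is ωB97M-V/def2-TZVP//B3LYP-D3(BJ)/def2-SVP in the gas phase, the energies are electronic, and a barrier counts from the minimum at the reactant end of the path. From 37.4 kcal/mol to 43.8 kcal/mol run the middle eight tenths of the card's barriers; the median of all is 41.9 kcal/mol. The card's test on itself: each member is left out in turn and given the median of the others; the mean absolute error is 1.8 kcal/mol, and 69% of the estimates lie within two kcal/mol. Left out in its turn, this reaction is given 42.0 kcal/mol. Computed for this reaction itself, the barrier is 40.8 kcal/mol. This barrier lies inside the span in which eight of ten of the card's barriers lie. The estimate is 1.2 kcal/mol too high; this miss is smaller than the card's mean error, 1.8 kcal/mol. At the saddle point, for C8-C1 the card's middle eight tenths run from 2.15 Å to 2.23 Å, the card's estimate is 2.16 Å, the calculated length 2.18 Å. By how far its bonds have changed, this is a central transition state.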